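`C/[C:8](=[N:2]\c1ccc(Br)cc1)[O:6][c:5]1ccccc1`

For the shift of a phenyl group from oxygen to nitrogen in twelve related molecules, how high are the barriers, and which other quantity changes along with them from member to member?

The bonds to be made and broken are the same two in every member: C5-N2 forms and C5-O6 breaks. C5 is the ring carbon of the phenyl group, bonded to O6 in the reactant and to N2 in the product. O6 and N2 both stand on C8, which also carries a methyl group. In the drawn structures O6-C8 rises to a double bond and C8-N2 drops to a single bond. The 4-bromophenyl member shows the whole change: `C/[C:8](=[N:2]\c1ccc(Br)cc1)[O:6][c:5]1ccccc1>>C[C:8]([N:2](c1ccc(Br)cc1)[c:5]1ccccc1)=[O:6]`. N2 ends with three carbon neighbours: C8, C5 and the carbon of the group that varies.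

That group on N2 is the one thing that differs, and it is bonded directly to the atom that takes up the new bond. The phenyl group that moves carries no substituent in any member. Eight members have a substituted phenyl ring on N2. Four of them have the substituent across the ring from the carbon bonded to N2: the 4-bromophenyl, 4-chlorophenyl, 4-fluorophenyl and 4-cyanophenyl members. The 3-fluorophenyl and 3,5-difluorophenyl members have fluorine two bonds from that carbon. The 2-fluorophenyl and 2-chlorophenyl members have the halogen on the ring carbon next to it. The 2-furyl and 3-furyl members carry a five-membered ring with one oxygen atom. In the 2-furyl member that oxygen is bonded to the carbon that bears N2, and in the 3-furyl member it is one atom away from that carbon. The remaining two groups are attached through a carbon with four single bonds. In one of them that carbon belongs to a saturated ring and is bonded to both ring oxygens. In the other, the trifluoromethyl member, `C/C(=N\C(F)(F)F)Oc1ccccc1`, it carries three fluorines.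

Three questions are open. How does the reaction energy relate to the barrier? How long is C5-N2 at the transition state? How far have the two bonds come there? The reaction energy is the place to start, one member at a time.

The level is ωB97M-V/def2-TZVP//B3LYP-D3(BJ)/def2-SVP in the gas phase and the energies are given in electronic energy, unless something else is named; a barrier is counted from the minimum at the reactant end of the path.

With bromine across the ring from the carbon on N2, the calculation finds a reaction energy of -14.1 kcal/mol in electronic energy between the minima at the two ends of the path at ωB97M-V/def2-TZVP//B3LYP-D3(BJ)/def2-SVP in the gas phase for the 4-bromophenyl member. Two fluorines on the ring, each two bonds from the carbon on N2, come with a reaction energy of -13.0 kcal/mol in electronic energy between the minima at the two ends of the path at ωB97M-V/def2-TZVP//B3LYP-D3(BJ)/def2-SVP in the gas phase for the 3,5-difluorophenyl member. The ring with one oxygen, joined to N2 at the carbon one atom away from that oxygen, stands at a reaction energy of -15.6 kcal/mol in electronic energy between the minima at the two ends of the path at ωB97M-V/def2-TZVP//B3LYP-D3(BJ)/def2-SVP in the gas phase for the 3-furyl member. Where the carbon on N2 carries both oxygens of a saturated ring, the shift has a reaction energy of -17.5 kcal/mol in electronic energy between the minima at the two ends of the path at ωB97M-V/def2-TZVP//B3LYP-D3(BJ)/def2-SVP in the gas phase for the 1,3-dioxolan-2-yl member. Chlorine across the ring gives a reaction energy of -14.3 kcal/mol in electronic energy between the minima at the two ends of the path at ωB97M-V/def2-TZVP//B3LYP-D3(BJ)/def2-SVP in the gas phase for the 4-chlorophenyl member. Fluorine on the ring carbon beside the carbon on N2 gives a reaction energy of -13.9 kcal/mol in electronic energy between the minima at the two ends of the path at ωB97M-V/def2-TZVP//B3LYP-D3(BJ)/def2-SVP in the gas phase for the 2-fluorophenyl member. With the ring oxygen directly beside the carbon on N2, next comes a reaction energy of -15.4 kcal/mol in electronic energy between the minima at the two ends of the path at ωB97M-V/def2-TZVP//B3LYP-D3(BJ)/def2-SVP in the gas phase for the 2-furyl member. A lone fluorine two bonds from the carbon on N2 brings a reaction energy of -13.9 kcal/mol in electronic energy between the minima at the two ends of the path at ωB97M-V/def2-TZVP//B3LYP-D3(BJ)/def2-SVP in the gas phase for the 3-fluorophenyl member. The cyano group across the ring stands with a reaction energy of -12.6 kcal/mol in electronic energy between the minima at the two ends of the path at ωB97M-V/def2-TZVP//B3LYP-D3(BJ)/def2-SVP in the gas phase for the 4-cyanophenyl member. Fluorine in that place carries a reaction energy of -14.8 kcal/mol in electronic energy between the minima at the two ends of the path at ωB97M-V/def2-TZVP//B3LYP-D3(BJ)/def2-SVP in the gas phase for the 4-fluorophenyl member. Chlorine beside the carbon on N2 comes with a reaction energy of -13.7 kcal/mol in electronic energy between the minima at the two ends of the path at ωB97M-V/def2-TZVP//B3LYP-D3(BJ)/def2-SVP in the gas phase for the 2-chlorophenyl member. For three fluorines on the single carbon attached to N2, the shift has a reaction energy of -10.1 kcal/mol in electronic energy between the minima at the two ends of the path at ωB97M-V/def2-TZVP//B3LYP-D3(BJ)/def2-SVP in the gas phase for the trifluoromethyl member.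

Across all twelve, how do these reaction energies relate to the barriers? Across the series the barrier in electronic energy above the minimum at the reactant end of the path at ωB97M-V/def2-TZVP//B3LYP-D3(BJ)/def2-SVP in the gas phase goes up as the reaction energy in electronic energy between the minima at the two ends of the path at ωB97M-V/def2-TZVP//B3LYP-D3(BJ)/def2-SVP in the gas phase goes up. In numbers, a line through the 12 members gives the barrier in electronic energy above the minimum at the reactant end of the path at ωB97M-V/def2-TZVP//B3LYP-D3(BJ)/def2-SVP in the gas phase a slope of 0.7 kcal/mol per kcal/mol against the reaction energy in electronic energy between the minima at the two ends of the path at ωB97M-V/def2-TZVP//B3LYP-D3(BJ)/def2-SVP in the gas phase, with r squared 0.86 and a scatter of 0.5 kcal/mol. How does such a line do on a member left out of it? A line against the reaction energy in electronic energy between the minima at the two ends of the path at ωB97M-V/def2-TZVP//B3LYP-D3(BJ)/def2-SVP in the gas phase that was fitted without the trifluoromethyl member puts the barrier in electronic energy above the minimum at the reactant end of the path at ωB97M-V/def2-TZVP//B3LYP-D3(BJ)/def2-SVP in the gas phase of that member at 45.9 kcal/mol, which came out 1.2 kcal/mol too low.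

Now the barriers themselves, member by member or in pairs. For the first pair of phenyl rings, the barrier in electronic energy above the minimum at the reactant end of the path at ωB97M-V/def2-TZVP//B3LYP-D3(BJ)/def2-SVP in the gas phase for the 4-bromophenyl member, 43.6 kcal/mol, and that for the 3,5-difluorophenyl member, 44.2 kcal/mol, are about the same. Among the rings with one oxygen, the computed path has a 42.9 kcal/mol barrier in electronic energy above the minimum at the reactant end of the path at ωB97M-V/def2-TZVP//B3LYP-D3(BJ)/def2-SVP in the gas phase for the 3-furyl member. For the saturated ring with two oxygens, the lowest barrier in electronic energy above the minimum at the reactant end of the path at ωB97M-V/def2-TZVP//B3LYP-D3(BJ)/def2-SVP in the gas phase in the series is 41.4 kcal/mol, for the 1,3-dioxolan-2-yl member. Setting two halogen positions side by side, the barrier in electronic energy above the minimum at the reactant end of the path at ωB97M-V/def2-TZVP//B3LYP-D3(BJ)/def2-SVP in the gas phase for the 4-chlorophenyl member, 43.4 kcal/mol, and that for the 2-fluorophenyl member, 43.5 kcal/mol, are about the same. Set beside each other, the barrier in electronic energy above the minimum at the reactant end of the path at ωB97M-V/def2-TZVP//B3LYP-D3(BJ)/def2-SVP in the gas phase for the 2-furyl member, 44.2 kcal/mol, and that for the 3-fluorophenyl member, 43.7 kcal/mol, are about the same. Two groups across or near the far side of the ring come next: the barrier in electronic energy above the minimum at the reactant end of the path at ωB97M-V/def2-TZVP//B3LYP-D3(BJ)/def2-SVP in the gas phase for the 4-cyanophenyl member, 44.6 kcal/mol, is higher than that for the 4-fluorophenyl member, 43.1 kcal/mol. Chlorine beside the carbon on N2 shows a 44.3 kcal/mol barrier in electronic energy above the minimum at the reactant end of the path at ωB97M-V/def2-TZVP//B3LYP-D3(BJ)/def2-SVP in the gas phase for the 2-chlorophenyl member. The highest barrier in electronic energy above the minimum at the reactant end of the path at ωB97M-V/def2-TZVP//B3LYP-D3(BJ)/def2-SVP in the gas phase in the series is 47.1 kcal/mol, for the trifluoromethyl member. The whole series spans a range of 5.7 kcal/mol between the lowest and the highest value of the barrier in electronic energy above the minimum at the reactant end of the path at ωB97M-V/def2-TZVP//B3LYP-D3(BJ)/def2-SVP in the gas phase in the series.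

Does the reaction energy go along with the barrier here?

Among the twelve members, in every pair that differs in both, the lower barrier in electronic energy above the minimum at the reactant end of the path at ωB97M-V/def2-TZVP//B3LYP-D3(BJ)/def2-SVP in the gas phase goes with the lower reaction energy between the minima at the two ends of the path; in two further pairs the barrier differs though the reaction energy does not.

Now the C5-N2 distance at the transition state. In the optimised structures the first three members have C5-N2 measuring 1.86 Å at the transition state of the 4-bromophenyl member, C5-N2 measuring 1.87 Å at the transition state of the 3,5-difluorophenyl member and C5-N2 measuring 1.87 Å at the transition state of the 3-furyl member. The next three have C5-N2 measuring 1.83 Å at the transition state of the 1,3-dioxolan-2-yl member, C5-N2 measuring 1.86 Å at the transition state of the 4-chlorophenyl member and C5-N2 measuring 1.86 Å at the transition state of the 2-fluorophenyl member. Then come C5-N2 measuring 1.90 Å at the transition state of the 2-furyl member, C5-N2 measuring 1.87 Å at the transition state of the 3-fluorophenyl member and C5-N2 measuring 1.88 Å at the transition state of the 4-cyanophenyl member. The remaining three have C5-N2 measuring 1.86 Å at the transition state of the 4-fluorophenyl member, C5-N2 measuring 1.88 Å at the transition state of the 2-chlorophenyl member and C5-N2 measuring 1.92 Å at the transition state of the trifluoromethyl member.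

Does the C5-N2 distance at the transition state go along with the barrier?

Among the twelve members, in every pair that differs in both, the lower barrier in electronic energy above the minimum at the reactant end of the path at ωB97M-V/def2-TZVP//B3LYP-D3(BJ)/def2-SVP in the gas phase goes with the shorter C5-N2 distance at the transition state; in fourteen further pairs the barrier differs though that distance does not.

Bond orders are Wiberg bond orders in the IAO basis, at B3LYP-D3(BJ)/def2-SVP. How far have C5-N2 and C5-O6 come at the transition state? The transition state is central in all twelve members. Three members have a statement of their own on these two bonds. C5-O6 and C5-N2 are about equally far along at the transition state of the 2-furyl member. C5-O6 and C5-N2 are about equally far along at the transition state of the trifluoromethyl member. At the transition state of the 2-chlorophenyl member, C5-O6 and C5-N2 are about equally far along.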